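Read from the labels in `C[CH:2]=[C:6]=O.CN(C)c1ccc([CH:8]=[O:5])cc1>>CN(C)c1ccc([C@@H:8]2[C@@H:2](C)[C:6](=O)[O:5]2)cc1`, the bonds to be made are C2-C8 and C6-O5, and none has to be broken outright. As drawn, from left to right, this step is a [2+2] cycloaddition of a ketene with a carbonyl compound to a beta-lactone. C2-C6 drops to a single bond. C8-O5 drops to a single bond.

On the left stand two molecules. One is methylketene: C2 carries a methyl group and one hydrogen and is double-bonded to C6, and C6 is double-bonded in turn to an oxygen that bears no label. The other is a benzaldehyde: C8 carries one hydrogen, is double-bonded to O5 and is attached to a benzene ring, and a dimethylamino group stands on that ring at the position para to C8.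

On the right stands one molecule, the beta-lactone. It holds a four-membered ring. That ring runs from O5 to C8, on to C2, on to C6 and back to O5. In the product, C6 is a carbonyl carbon, double-bonded to the unlabelled oxygen. C2 carries the methyl group and one hydrogen, and C8 carries one hydrogen and the benzene ring with its dimethylamino group. Both C2 and C8 are stereocentres, and the product is drawn with a defined configuration at each.

One set of geometries, optimised at B3LYP-D3(BJ)/def2-SVP, serves both levels; the energies are electronic, in the gas phase; each reaction energy is taken between the separate, relaxed molecules of the two sides. From M06-2X/def2-TZVP to ωB97M-V/def2-TZVP this step's reaction energy goes from -27.0 kcal/mol to -29.2 kcal/mol: a shift of -2.2 kcal/mol. Over 383 counted steps of this class, the shift has a median of -1.7 kcal/mol, eight of ten from -2.2 kcal/mol to -1.2 kcal/mol; among those counted, this step lies at the lower end of that span. As to a further step of the class, take 1.7 kcal/mol off the value at M06-2X/def2-TZVP, and the result estimates its reaction energy at ωB97M-V/def2-TZVP; the margin is 0.5 kcal/mol (how far the span above reaches from its median); it is the shift's spread that the margin measures: how near either level comes to the true value is another matter. This step by the rule: -27.0 kcal/mol less 1.7 kcal/mol comes to -28.7 kcal/mol; the calculation at ωB97M-V/def2-TZVP has -29.2 kcal/mol; 0.5 kcal/mol apart, inside the margin.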